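`N#Cc1cc[c:6]([CH-:5][O:1][CH2:4][CH:8]=[CH2:9])cc1`

Let us begin with what stands on the board. C5 carries the formal negative charge, one hydrogen, the ether oxygen O1 and an aryl ring joined through C6, with a cyano group para to C6. O1 leads on to C4, a methylene, then to C8, and C9 is the bare methylene end of the alkene. We write the step out in full: `N#Cc1cc[c:6]([CH-:5][O:1][CH2:4][CH:8]=[CH2:9])cc1>>N#Cc1cc[c:6]([C@H:5]([CH2:9][CH:8]=[CH2:4])[O-:1])cc1`. Reading the two sides, C9-C5 forms and C4-O1 breaks. C8-C4 rises to a double bond, C9-C8 drops to a single bond, and the negative charge sits on O1 in the product.

As drawn, from left to right, this step is a [2,3]-Wittig rearrangement.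

The forecaster reasoned that the lone pair on C5 would spread through the ring into the nitrile. It reasoned that such an anion would be reluctant to localize charge on C5 to build the bond to C9. The forecaster expected a higher barrier than for a plain benzylic or alkyl ether carbanion. It thought that the weak allylic carbon-oxygen bond and the unsubstituted C9 would pull the other way. For the reaction energy, the forecaster reasoned that a carbon-carbon single bond gained against a carbon-oxygen single bond lost should be mildly favorable. It reasoned that moving the charge from the delocalized carbanion onto a localized alkoxide oxygen would cost some of that gain. The forecaster expected a step clearly exothermic but less so than for an unstabilized carbanion.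

We need one convention on the board before any energy: what follows is electronic energy at ωB97M-V/def2-TZVP on geometries from B3LYP-D3(BJ)/def2-SVP in the gas phase wherever nothing else is named, with each barrier counted from the reactant at its lowest located minimum. For the climb to the saddle point, the calculation gives a barrier of 16.7 kcal/mol in electronic energy above the reactant at its lowest located minimum at ωB97M-V/def2-TZVP//B3LYP-D3(BJ)/def2-SVP in the gas phase. Now the height of that saddle point. The blind forecast of 20.0 kcal/mol for the barrier in electronic energy above the reactant at its lowest located minimum at ωB97M-V/def2-TZVP//B3LYP-D3(BJ)/def2-SVP in the gas phase came out 3.3 kcal/mol too high.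

We step away from the bare electronic energy and take the other kinds in turn. First on that road stands a barrier of 15.4 kcal/mol in electronic energy with zero-point energy above the reactant at its lowest located minimum at ωB97M-V/def2-TZVP//B3LYP-D3(BJ)/def2-SVP in the gas phase. Then comes a barrier of 15.2 kcal/mol in enthalpy above the reactant at its lowest located minimum at ωB97M-V/def2-TZVP//B3LYP-D3(BJ)/def2-SVP in the gas phase.

The free energy of activation is the free-energy difference between the saddle point and the reactant, the quantity that enters the rate of the step. Going from electronic energy to free energy (harmonic, 1 atm) at B3LYP-D3(BJ)/def2-SVP in the gas phase moves the barrier, counted from the reactant at its lowest located minimum, by 0.8 kcal/mol, which counts as about the same. We write down a barrier of 15.8 kcal/mol in free energy (harmonic, 1 atm) above the reactant at its lowest located minimum at ωB97M-V/def2-TZVP//B3LYP-D3(BJ)/def2-SVP in the gas phase. The low modes deserve their own line, with a barrier of 15.7 kcal/mol in free energy (low modes after Grimme, 1 atm) above the reactant at its lowest located minimum at ωB97M-V/def2-TZVP//B3LYP-D3(BJ)/def2-SVP in the gas phase. The standard state takes another line, with a barrier of 15.8 kcal/mol in free energy (harmonic, 1 M) above the reactant at its lowest located minimum at ωB97M-V/def2-TZVP//B3LYP-D3(BJ)/def2-SVP in the gas phase and a barrier of 15.7 kcal/mol in free energy (low modes after Grimme, 1 M) above the reactant at its lowest located minimum at ωB97M-V/def2-TZVP//B3LYP-D3(BJ)/def2-SVP in the gas phase.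

We go back to electronic energy and ask where the count begins. The end of the path offers its own zero, with a barrier of 15.7 kcal/mol in electronic energy above the minimum at the reactant end of the path at ωB97M-V/def2-TZVP//B3LYP-D3(BJ)/def2-SVP in the gas phase.

Where does the step lead? The path ends with a -13.2 kcal/mol reaction energy in electronic energy between the minima at the two ends of the path at ωB97M-V/def2-TZVP//B3LYP-D3(BJ)/def2-SVP in the gas phase. The same path shows a -8.5 kcal/mol reaction energy in electronic energy between the minima at the two ends of the path at B3LYP-D3(BJ)/def2-SVP in the gas phase. The two sides yield a -14.8 kcal/mol reaction energy in electronic energy between the separate, relaxed molecules of the two sides at ωB97M-V/def2-TZVP//B3LYP-D3(BJ)/def2-SVP in the gas phase. The blind forecast of -21.0 kcal/mol for the reaction energy in electronic energy between the separate, relaxed molecules of the two sides at ωB97M-V/def2-TZVP//B3LYP-D3(BJ)/def2-SVP in the gas phase came out 6.2 kcal/mol too low.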